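Start with the groups on the reacting atoms, as the reaction is drawn: `C/[N:3]=[N+:5](\C)[N-:4]C(=O)C(F)(F)F.C/[CH:7]=[CH:6]/OC(F)(F)F>>C[N:3]1[N:5](C)[N:4](C(=O)C(F)(F)F)[C@H:6](OC(F)(F)F)[C@H:7]1C`. As drawn, from left to right, this step is a 1,3-dipolar cycloaddition of an azimine to an alkene.

The azimine is a chain of three nitrogens. N3 at one end carries a methyl group and is double-bonded to the central N5. N5 carries the second methyl group and the formal positive charge. N4 at the other end carries the formal negative charge and a trifluoroacetyl group, attached through its carbonyl carbon. The alkene has two different ends. C7 carries a methyl group and one hydrogen, while C6 carries one hydrogen and the oxygen of a trifluoromethoxy group. As drawn, the methyl group and that oxygen stand on opposite sides of the double bond, and neither alkene carbon has a formal charge.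

Two bonds form in this step, each from an end of the nitrogen chain to an alkene carbon. N3-C7 forms between the end nitrogen with the methyl group and the carbon with the methyl group. N4-C6 forms between the acylated nitrogen and the carbon that holds the oxygen. N3-N5 drops to a single bond, and C7-C6 drops to a single bond. The carbonyl group and the trifluoromethyl groups keep all their bonds.

The product has a new five-membered ring of three nitrogens and two carbons. Its three nitrogens each hold three single bonds and no formal charge, and C6 and C7 are now stereocentres.

Gas phase, electronic energies, barriers from the separated molecules; the geometries come from B3LYP-D3(BJ)/def2-SVP. The path computed for this step runs through the endo saddle point. Endo and exo go by the alkene's methyl group here, and not by its ether group. Between B3LYP/def2-SVP and B3LYP-D3(BJ)/def2-SVP this step's barrier moves by -11.6 kcal/mol: from 19.4 kcal/mol to 7.8 kcal/mol. The class's own record, 154 steps computed alike: a median move of -10.3 kcal/mol, eight of ten from -11.6 kcal/mol to -8.5 kcal/mol: this step lies at the lower edge of that span. Add the class's median to a barrier at B3LYP/def2-SVP: in eight of ten or more of these steps the sum lay within 1.8 kcal/mol of the barrier at B3LYP-D3(BJ)/def2-SVP; on a next step of the class allow for as much. On this step itself 19.4 kcal/mol with the median added gives 9.1 kcal/mol, 1.3 kcal/mol from the 7.8 kcal/mol at B3LYP-D3(BJ)/def2-SVP: within that allowance. B3LYP-D3(BJ)/def2-SVP puts this step's barrier too low: on the same geometries ωB97M-V/def2-TZVP gives 17.9 kcal/mol.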